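`FC(F)(F)[C:5]#[N+:1][O-:8].C/[CH:2]=[CH:4]\CO>>C[C@H:2]1[O:8][N:1]=[C:5](C(F)(F)F)[C@H:4]1CO`

`FC(F)(F)[C:5]#[N+:1][O-:8].C/[CH:2]=[CH:4]\Cl>>C[C@@H:2]1[O:8][N:1]=[C:5](C(F)(F)F)[C@@H:4]1Cl`

The two reactions shown share their class: either one, taken from left to right as drawn, is a 1,3-dipolar cycloaddition of a nitrile oxide to an alkene.

The single change: the group on C4 is a hydroxymethyl group in the hydroxymethyl member and a chlorine atom in the chloro member. Left-hand side, both members: two separate molecules. One is the nitrile oxide, with a trifluoromethyl group on C5, a triple bond from C5 to N1, and O8 on N1, carrying a formal plus on N1 and a formal minus on O8. The other is the alkene, with a double bond between C4 and C2, a methyl group on C2 and the varied group on C4. Right-hand side, both members: one molecule, with a ring of five atoms running O8, N1, C5, C4, C2 and back to O8. Two bonds are new there, C5-C4 and O8-C2. No bond breaks as drawn. C4-C2 drops to a single bond, C5-N1 is double on the right, and the formal charges on N1 and O8 are gone. The varied group stands on C4 on both sides, an atom whose bonds change. In the chloro member the chlorine is bonded straight to C4. In the hydroxymethyl member a methylene carbon is bonded to C4, and the hydroxyl oxygen sits on that methylene carbon.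

A reaction energy is, for both members, the difference between the separate, relaxed molecules of the two sides, left-hand side subtracted from right-hand side; neither the kind of energy nor the medium changes: each number is an electronic reaction energy in the gas phase; reaction energies are ranked with their signs, the more negative being the lower, and not ranked at 1.0 kcal/mol or less apart; the same structures, those optimised at B3LYP-D3(BJ)/def2-SVP, are used at both levels.

At B3LYP-D3(BJ)/def2-SVP the hydroxymethyl member shows a reaction energy of -52.4 kcal/mol, the chloro member one of -48.0 kcal/mol: the hydroxymethyl member is lower in reaction energy by 4.4 kcal/mol.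

For the reaction energy at ωB97M-V/def2-TZVP the calculation returns -60.2 kcal/mol for the hydroxymethyl member and -54.6 kcal/mol for the chloro member: the hydroxymethyl member is lower in reaction energy by 5.6 kcal/mol.

On paper, the chloro member's reaction forwards and the hydroxymethyl member's backwards add up to an exchange, whose energy is the chloro member's reaction energy less the hydroxymethyl member's.

Putting ωB97M-V/def2-TZVP in place of B3LYP-D3(BJ)/def2-SVP shifts the hydroxymethyl member's reaction energy by -7.8 kcal/mol and the chloro member's by -6.6 kcal/mol; that takes the difference from +4.4 kcal/mol to +5.6 kcal/mol: a change of 1.2 kcal/mol.

Within the class (865 counted pairs from 961 reactions), a reaction energy shifts by 7.1 kcal/mol in the median, a difference by 0.5 kcal/mol (sizes only); eight in ten differences change by 1.1 kcal/mol at most; a lower member is named at B3LYP-D3(BJ)/def2-SVP in 624 pairs; at ωB97M-V/def2-TZVP that member stays lower in 542, gives way in none, and the call is too close in 82; this pair was itself counted.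

For a pair of the class that was not counted, the difference at B3LYP-D3(BJ)/def2-SVP serves as the estimate at ωB97M-V/def2-TZVP, to within 1.1 kcal/mol eight times out of ten; of the 624 ranked pairs the ranking survives in 542; one reaction energy alone shifts by 7.1 kcal/mol in the median, at least double the 0.5 kcal/mol of a difference; the counts compare one setting with the other and give no verdict on either level.

In this pair the difference changes by 1.2 kcal/mol, outside the rule's 1.1 kcal/mol; at B3LYP-D3(BJ)/def2-SVP as at ωB97M-V/def2-TZVP, the lower reaction energy belongs to the hydroxymethyl member.

How often such an estimate holds was counted on some computed cases of the class; for further cases it may hold less often.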